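`[Rh+2:2]<-1<-2<-3<-4([O:5]C(=[O:6])C(C)(C)C)(<-[c]5(C)[c-]1([c]2([c]3(C)[c]54C)C)C)<-[n:4]1c(cc(-c2ccccc2F)[nH]c1=O)-c1[cH:1]c2cn[nH]c2cc1`

A: The organic partner is a pyrimidinone carrying a fluorophenyl ring and an indazole, and it sits on Rh2 through its ring nitrogen N4. `[Rh+2:2]<-1<-2<-3<-4([O:5]C(=[O:6])C(C)(C)C)(<-[c]5(C)[c-]1([c]2([c]3(C)[c]54C)C)C)<-[n:4]1c(cc(-c2ccccc2F)[nH]c1=O)-c1[cH:1]c2cn[nH]c2cc1>>[Rh+2:2]<-1<-2<-3<-4<-5([c:1]6c(ccc7c6cn[nH]7)-c6cc(-c7c(cccc7)F)[nH]c([n:4]56)=O)(<-[O:5]=C(C(C)(C)C)[OH:6])<-[c]5([c]1([c-]4(C)[c]2([c]53C)C)C)C`

B: What else sits on the metal?

A: At the start Rh2 holds pentamethylcyclopentadienyl and pivalate. The system holds one positive charge overall, with no counterion.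

B: What happens at C1 on the indazole?

A: What happens here is a carbon-hydrogen cleavage at rhodium in which a bound carboxylate takes the hydrogen. By the drawing, Rh2-C1 and H1-O6 form, and C1-H1 breaks.

B: Where do the structures come from?

A: The source of both geometries and energies is a neural network potential named OrbMol v2.

B: The forecaster saw the drawing, the type of step and a note on the start, and no number. It took the positive charge to keep the metal electrophilic and the pivalate to make O6 a good internal base, reaching for H1 in one concerted motion as C1 closed onto Rh2. It judged C1 crowded between the biaryl junction and the peri position of the pyrazole ring, and reasoned that the indazole had to twist towards the plane of the pyrimidinone while the carbonyl beside N4 pressed against the metal. That strain, it thought, lifted the barrier somewhat above that of a simple arene, though the fairly electron-rich ring and the cation pushed back, and weak contacts lost from the start counted a little against the step. For the product it weighed a strong bond from rhodium to the aryl carbon against the lost bond to the carboxylate, with the acid held through its carbonyl oxygen, and it let metallacycle strain tip the step slightly uphill. It pictured a fairly late, metal-assisted saddle point with the proton roughly midway in transfer.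

A: What does the calculation give for the bonds in play?

B: At the top Rh2-C1 stands at 2.25 Å; it is 2.67 Å at the outset and 2.04 Å at the finish. C1-H1 is 1.09 Å at the outset and 1.33 Å at the top. At the top H1-O6 is 1.31 Å, at the finish 0.98 Å. At the top the angle C1-H1-O6 comes to 163°.

A: And the other bonds and angles at the metal?

B: Rh2-O5 goes from 2.05 Å at the outset to 2.09 Å at the top and to 2.16 Å at the finish. At the outset Rh2-N4 is 2.11 Å, at the top 2.10 Å, at the finish 2.08 Å. The angle O5-Rh2-C1 measures 100° at the top. At the top the angle N4-Rh2-C1 is 76°, at the finish 77°.

A: How did the forecast do on the geometry?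

B: The forecast of 2.21 Å for Rh2-C1 at the saddle turned out 0.04 Å too short. On C1-H1 at the transition state the forecaster named 1.36 Å, which is 0.03 Å too long.

A: And the energies?

B: OrbMol v2 aims to copy ωB97M-V/def2-TZVPD; a small network trained at this level on like steps corrected the electronic energies. The barrier counts from the form with a free carboxylate arm, not from the chelate. Barriers start from the starting minimum, as gas-phase electronic energy. The path crosses a barrier of 7.4 kcal/mol. The path began from a single initial conformer. The guess for the barrier, 18.0 kcal/mol, was 10.6 kcal/mol too high.

A: Where does the step end?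

B: The second minimum sits 10.5 kcal/mol below the first. The forecast of 4.0 kcal/mol for end minus start turned out 14.5 kcal/mol too high. That second minimum faces a barrier of 17.9 kcal/mol for the way back.

A: What do these figures leave out?

B: Zero-point energy is missing from the electronic energies, while a hydrogen moves in this step. The other steps of the cycle were left out.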